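`c1cncc([C:6]([CH:8]=[C:2]=[O:3])=[O:4])c1.CO[C:5]#[CH:9]`

O4-C5 and C2-C9 are the bonds you have to make, and you can read them off the reaction as drawn: `c1cncc([C:6]([CH:8]=[C:2]=[O:3])=[O:4])c1.CO[C:5]#[CH:9]>>CO[c:5]1[o:4][c:6](-c2cccnc2)[cH:8][c:2](=[O:3])[cH:9]1`. As drawn, from left to right, this step is a [4+2] cycloaddition of an alpha-oxoketene with an alkyne to a 4H-pyran-4-one. What are the two molecules on the left? One is the alpha-oxoketene: C2 is double-bonded to O3 and to C8, and C8 is joined to the carbonyl carbon C6, whose oxygen is O4. A pyridine ring stands on C6. The other is the alkyne, with its triple bond between C5 and C9; C5 bears a methoxy group and C9 bears a hydrogen. And on the right? You have one molecule, built on a ring of six atoms, with O4 as the ring oxygen. O4-C5 is a new bond: the carbonyl oxygen of the alpha-oxoketene is now attached to the alkyne carbon with the methoxy group. C2-C9 is a new bond as well: the central ketene carbon is now attached to the alkyne carbon with the hydrogen. O3 is a carbonyl oxygen on C2, outside the ring. Which bonds are gone? Nothing comes apart outright, and the changes lie in the bonds between atoms that were already neighbours. Draw the ring with localised double bonds and you can read them off. O4-C6 drops to a single bond. C8-C2 drops to a single bond. C6-C8 rises to a double bond. C5-C9 drops from a triple to a double bond. A single level serves throughout, B3LYP-D3(BJ)/def2-SVP in the gas phase, for geometries and harmonic frequencies too; both reaction energies are taken between the separate, relaxed molecules of the two sides, the reactant side's energy being taken off the product side's; in this class two molecules become one. This step has an electronic reaction energy of -75.4 kcal/mol; with zero-point energy it stands at -69.8 kcal/mol: a correction of +5.6 kcal/mol. The correction is a change in zero-point energy, the energy that every vibration keeps even at absolute zero: where two molecules join, part of their translation and rotation turns into new vibrations, which add to the product side's zero-point energy. Whatever the class, over 22,029 computed steps in which two molecules become one, the largest with 28 non-hydrogen atoms, the middle one of the corrections is +4.5 kcal/mol; four in five stay between +3.4 kcal/mol and +5.6 kcal/mol; for a step whose class is not counted, that gives: electronic reaction energy plus 4.5 kcal/mol, margin 1.1 kcal/mol. That margin comes from the classes counted, most of them cycloadditions, and holds less often outside them. In this one class 277 steps are counted: median correction +5.6 kcal/mol, four fifths of them between +5.1 kcal/mol and +6.2 kcal/mol; this step lies inside that range. With the class known, add 5.6 kcal/mol to a further step's electronic reaction energy to get the one with zero-point energy, with a margin of 0.6 kcal/mol, as far as that range reaches from the median; the margins told here describe the correction's spread, not the reaction energy's accuracy. For this step the count of molecules alone leads to -70.9 kcal/mol, the calculation to -69.8 kcal/mol: a gap of 1.1 kcal/mol, inside the count's margin of 1.1 kcal/mol. With the class's median, -75.4 kcal/mol plus 5.6 kcal/mol, the estimate for this step, -69.8 kcal/mol, meets the computed value to the tenth; of the two the class's rule lands nearer.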